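`C[CH:3]=[N+:7]=[N-:1].FC(F)(F)[N:4]=[CH2:9]`

Which bonds must be made and broken among C3, C9, N1 and N4? Read them off the drawing: `C[CH:3]=[N+:7]=[N-:1].FC(F)(F)[N:4]=[CH2:9]>>C[C@H:3]1[N:7]=[N:1][N:4](C(F)(F)F)[CH2:9]1`. The step drawn here, read from left to right, is a 1,3-dipolar cycloaddition of a diazo compound to an imine. What stands on the left? The diazo compound `C[CH:3]=[N+:7]=[N-:1]` has C3 carrying a methyl group and one hydrogen. C3 is double-bonded to N7, which carries a formal positive charge and is bonded to the terminal N1, with its formal negative charge. The imine `[CH2:9]=[N:4]C(F)(F)F` has C9 as a methylene end, double-bonded to N4, and N4 bears a trifluoromethyl group. What do you find on the right? You have `C[C@@H:3]1[CH2:9][N:4](C(F)(F)F)[N:1]=[N:7]1`, one molecule with a ring of five atoms, in the order C3, N7, N1, N4, C9, and no formal charges. Which bonds are new? C3-C9 forms and N1-N4 forms: two new bonds, joining the partners at both ends. And which are gone? No pair of atoms comes apart. C3-N7 drops to a single bond, and C9-N4 drops to a single bond. In the ring, N7 and N1 share a double bond. C3 is a stereocentre in the product, drawn with one configuration. One set of geometries, optimised at B3LYP-D3(BJ)/def2-SVP, serves both levels; a reaction energy is the difference between the separate, relaxed molecules of the two sides; all energies are electronic energies in the gas phase. This step's reaction energy reads -29.3 kcal/mol at B3LYP-D3(BJ)/def2-SVP and -23.7 kcal/mol at B3LYP-D3(BJ)/def2-TZVP; that is a shift of +5.6 kcal/mol. Over 68 counted steps of this class, the same change of level shifts the reaction energy by +6.8 kcal/mol in the median, by +5.6 kcal/mol to +8.4 kcal/mol in eight of ten; this step, one of those counted, lies at the lower end of that span. For a further step of this class, the estimate of the reaction energy at B3LYP-D3(BJ)/def2-TZVP is the value at B3LYP-D3(BJ)/def2-SVP plus 6.8 kcal/mol, with a margin of 1.6 kcal/mol (how far the span above reaches from its median); it is the shift's spread that the margin measures: how near either level comes to the true value is another matter. On this step: -29.3 kcal/mol plus 6.8 kcal/mol gives -22.5 kcal/mol; at B3LYP-D3(BJ)/def2-TZVP the calculation gives -23.7 kcal/mol; 1.2 kcal/mol apart, inside the margin. This step's reaction energy is better taken from ωB97M-V/def2-TZVP, which on the same geometries gives -32.3 kcal/mol.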